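`O=[C:5]([CH:3]=[N+:8]=[N-:7])[CH2:4]Cc1ccc(F)cc1`

Groups at the reacting atoms, read off the drawing: the carbonyl carbon C5 sits between two carbons, the diazo carbon C3 on one side and the methylene C4 on the other. The step as drawn: `O=[C:5]([CH:3]=[N+:8]=[N-:7])[CH2:4]Cc1ccc(F)cc1>>[N:7]#[N:8].O=[C:5]=[CH:3][CH2:4]Cc1ccc(F)cc1`. As drawn, from left to right, this step is a Wolff rearrangement.

The reactant is an open-chain diazo ketone with one aromatic ring. C3 carries one hydrogen and is double-bonded to N8, which holds the formal positive charge. N7, at the end of the diazo group, holds the formal negative charge. C5 has its double bond to oxygen and single bonds to C3 and C4. C4 bears two hydrogens, and its other neighbour is a second methylene, which links it to the ring. That ring has six carbons, with fluorine on the carbon para to the chain. No bond of the ring or of the fluorine changes in this step.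

Two bonds break and one forms. C3-N8 breaks, and the two nitrogens leave as neutral dinitrogen, with N7 and N8 joined by a triple bond. C4-C5 breaks and C4-C3 forms: the methylene C4 passes, with its chain, from the carbonyl carbon to the former diazo carbon. C5-C3 rises to a double bond. New in the organic product is the ketene unit: C5 now bears the oxygen and C3 alone, with a double bond to each, and C3 bears its hydrogen and C4. Neither product carries a formal charge.

Geometries from B3LYP-D3(BJ)/def2-SVP; on them electronic energies in the gas phase, barriers from the reactant at its lowest located minimum. 36.9 kcal/mol at M06-2X/def2-TZVP, 32.9 kcal/mol at ωB97M-V/def2-TZVP: this step's barrier moves by -4.0 kcal/mol between the two. Its class, 97 steps computed alike, has a median of -4.0 kcal/mol for that change, with eight of ten from -4.3 kcal/mol to -3.7 kcal/mol: this step lies inside that span. For a next step of this class computed alike: add the class's median to the barrier at M06-2X/def2-TZVP and allow for 0.3 kcal/mol: so near the sum came to the barrier at ωB97M-V/def2-TZVP in eight of ten or more of these steps. Tried on this step: 32.9 kcal/mol expected, 32.9 kcal/mol found at ωB97M-V/def2-TZVP: off by 0.0 kcal/mol, inside the allowance.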